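`C[c:9]1[n:8][cH:4][nH:5][cH:2]1`

The forecaster reasoned that this step is a migration: C2 would let go of one ring nitrogen and attach to the other, inside a closed, delocalised five-membered ring. That is where my notes start, so let me set down what the drawings say.

The reactant is `C[c:9]1[n:8][cH:4][nH:5][cH:2]1`, a five-membered ring with a methyl group on C9 and a hydrogen on N5. The product is `[H]/[N:5]=[CH:4]/[N:8]1[C:9](C)=[CH:2]1`. C2-N5 breaks and C2-N8 forms. In the product N8, C9 and C2 make a ring of three atoms, and C4 with N5 hangs outside that ring, attached through N8. The reacting atoms C2, N5, C4 and N8 form a ring of four atoms at the transition state.

Now the forecast itself. The forecaster argued that the delocalisation of the reactant ring would have to be given up completely on the way. It thought that the product would be a small, high-energy ring that also lacks the conjugation of the starting ring. The methyl group was expected to be a spectator. The forecaster reasoned that the lone pair on N8 could help the new bond only slightly. From this the forecaster inferred that the step should be strongly uphill, so the transition state should look like the product. It therefore expected the old bond to N5 to be stretched, the new bond to N8 to be somewhat shorter than that, and the barrier to be beyond ordinary thermal chemistry.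

On to the calculation, geometry before energy. At the saddle point the calculation gives C2-N8 at 2.01 Å and C2-N5 at 2.71 Å at the transition state. For reference, the ends of the path have C2-N5 at 1.38 Å at the reactant end of the path and C2-N8 at 1.50 Å at the product end of the path. The saddle point has a single imaginary frequency of 202i cm-1, and C2-N8 makes up 98% of the stretching of the two forming and breaking bonds in the imaginary mode.

A note on conventions before I go on: the bond orders are of Wiberg's kind, in the IAO basis and the charges are IAO charges, at B3LYP-D3(BJ)/def2-SVP. The calculation gives a bond order of 0.13 for C2-N5 at the transition state and a bond order of 0.68 for C2-N8. Expressed as progress, C2-N5 has covered 91% of the way to its product bond order, while C2-N8 has covered 74% of the way to its product bond order. On the sequence, along the path C2-N5 changes before C2-N8, and the path runs in one stage. The charge on the departing nitrogen is worth writing down too: the calculation gives -0.23 e on N5 at the reactant end of the path and -0.51 e on N5 at the transition state.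

Energies next, with the convention stated once: unless something else is named, an energy here is an electronic energy at M06-2X/def2-TZVP on geometries from B3LYP-D3(BJ)/def2-SVP in the gas phase, and a barrier is counted from the minimum at the reactant end of the path. The calculation gives a barrier of 110.9 kcal/mol in electronic energy above the minimum at the reactant end of the path at M06-2X/def2-TZVP//B3LYP-D3(BJ)/def2-SVP in the gas phase. For the whole step it gives a reaction energy of 86.6 kcal/mol in electronic energy between the minima at the two ends of the path at M06-2X/def2-TZVP//B3LYP-D3(BJ)/def2-SVP in the gas phase.

Now the guesses, one at a time. On where the saddle point lies along the path: the blind forecast that the transition state would be late holds: this is a late transition state. On the new bond: the blind forecast of 1.80 Å for C2-N8 at the transition state came out 0.21 Å too short. On the old bond: the forecast of 2.05 Å for C2-N5 came out 0.66 Å too short. On the energy: the blind forecast of 80.0 kcal/mol for the barrier in electronic energy above the minimum at the reactant end of the path at M06-2X/def2-TZVP//B3LYP-D3(BJ)/def2-SVP in the gas phase came out 30.9 kcal/mol too low.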